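The question is which bonds this step breaks and rebuilds, and how the step stands within its class. On the left of `O=[C:1]1[CH2:6][CH:2]=[CH:5][C@@H:4](c2ccncc2)[O:8]1>>O=[C:1]=[O:8].c1cc(/[CH:4]=[CH:5]\[CH:2]=[CH2:6])ccn1`, C4 carries a pyridine ring, joined through the carbon opposite the ring nitrogen, along with one hydrogen and O8; C1 carries a carbonyl oxygen beside O8, and C6, next to C1, is a methylene carbon. As drawn, from left to right, this step is a retro-hetero-Diels-Alder loss of carbon dioxide from a 3,6-dihydro-2-pyranone to a diene. The reactant is a six-membered ring of C1, C6, C2, C5, C4 and O8, with its one ring double bond at C2-C5. On the right stand two separate molecules. One is carbon dioxide, built from C1, O8 and the carbonyl oxygen. The other is an open-chain diene with C6, C2, C5 and C4 in a row, a methylene end at C6 and the pyridine ring at C4. C6-C1 breaks, and C4-O8 breaks. C6-C2 rises to a double bond, and C5-C4 rises to a double bond. C2-C5 drops to a single bond. O8-C1 rises to a double bond. The drawing places the pyridine ring and C2 cis across C5-C4, where C4 was a stereocentre on the left.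

Both levels are run on one set of geometries, from B3LYP-D3(BJ)/def2-SVP; all energies are electronic energies in the gas phase; a reaction energy is the difference between the separate, relaxed molecules of the two sides. The reaction energy of this step is -1.0 kcal/mol at B3LYP-D3(BJ)/def2-SVP, -7.5 kcal/mol at B3LYP-D3(BJ)/def2-TZVP; that is a shift of -6.5 kcal/mol. Over 492 counted steps of this class, the shift has its median at -6.4 kcal/mol; -7.1 kcal/mol to -5.9 kcal/mol holds eight of ten; this step is among those counted and lies inside that span. With a further step of this class in hand, the class's rule gives its reaction energy at B3LYP-D3(BJ)/def2-TZVP as the one at B3LYP-D3(BJ)/def2-SVP less 6.4 kcal/mol, allowing 0.7 kcal/mol, that span's farthest reach from its median; it is the shift's spread that the margin measures: how near either level comes to the true value is another matter. For this step the rule yields -1.0 kcal/mol less 6.4 kcal/mol, that is -7.4 kcal/mol, where B3LYP-D3(BJ)/def2-TZVP gives -7.5 kcal/mol, 0.1 kcal/mol away, inside the margin.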